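Drawn structures first: `N#Cc1c(N[C@@H]2CCCC[C@@H]2N)nc(c2[c:6](=[O:2])[nH:7]ncc12)Nc1cccc(C)c1.C[OH:8]>>c1(cc(ccc1)C)Nc1nc(c(C#N)c2cn[n:7][c:6](c12)[OH:2])N[C@H]1[C@@H](N)CCCC1.C[OH:8]`

The substrate has two fused rings of six atoms each. A cyano group and two amino-linked side groups, one methylphenyl and one aminocyclohexyl, sit on the ring with one nitrogen. The other ring is where the bonds change. In it C6 bears O2 as a carbonyl group, and N7 next to it bears H7. Methanol brings O8 with H8 on it. On the right of the arrow, N7 has lost H7, O2 carries the former H8 as a hydroxyl group, and O8 carries the former H7. So O2-H8 and H7-O8 form, while N7-H7 and H8-O8 break. C6-O2 turns into a single bond in the drawing.

The change drawn is a proton shift from a nitrogen to the oxygen of the carbonyl group beside it, with methanol carrying the proton.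

The forecaster was shown the drawings, the bonds that change, the method and what was asked, and no number. The forecaster expected methanol to bridge the ring amide unit, with O8 taking H7 from N7 and H8 passing to O2. It reasoned that both proton shifts should be concerted through a cycle of N7, H7, O8, H8, O2 and C6. That cycle should cost less than a direct shift of one proton from N7 to O2. The forecaster argued that the barrier must pay for squeezing the two partners together and for giving up part of the amide unit's stabilisation. It thought the product side would lie uphill, and that this should add a little to the barrier. It reasoned that the cyano group and the ring nitrogen would make the N7 proton more acidic and the carbonyl less basic, and it assumed that these two effects would roughly cancel. The forecaster inferred a barrier value from these points.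

For the geometry, it reasoned that an uphill step should have a late, product-like saddle point. The forecaster pictured H8 sitting close to O2 at that saddle point, and it pictured O8 pulling on H7. H7 was thought to be stretched from N7 and roughly shared with O8.

The neural network potential OrbMol v2 supplied geometries and energies. The potential approximates ωB97M-V with def2-TZVPD. Every electronic energy includes a correction from a small network trained on related steps at the potential's target DFT level. For the energies, gas-phase electronic energy is meant, measured from the complex of the two partners.

Across the step, the calculation sets an energy of reaction of 12.9 kcal/mol between the path's two minima, with the products together as one complex. The step costs an activation barrier of 20.9 kcal/mol. The blind guess of 18.0 kcal/mol for the barrier was 2.9 kcal/mol too low. The barrier is counted from one conformer and arrangement of the partners, and a lower one may exist.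

Next, how far each bond has changed: bond orders are Wiberg values, taken from GFN2-xTB. Around O8 there is a bond order of 0.44 for H8-O8 at the saddle point and a bond order of 0.52 for H7-O8. On the ring side the bonds carry a bond order of 0.40 for O2-H8 and a bond order of 0.34 for N7-H7. The carbonyl bond comes in with a bond order of 1.28 for C6-O2.

Now the lengths. On methanol's oxygen there is H8-O8 measuring 0.97 Å at the reactant end of the path, and then H8-O8 measuring 1.20 Å at the saddle point. The same oxygen's bond to the ring proton has H7-O8 measuring 0.98 Å in the path's last minimum, beside an H7-O8 length of 1.16 Å in the transition state. The carbonyl oxygen comes with O2-H8 at 1.00 Å at the path's end, set beside an O2-H8 separation of 1.23 Å at the transition state. The guess of 1.15 Å for O2-H8 was 0.08 Å too short. H7-O8 in the transition structure, 1.16 Å, is shorter than O2-H8, 1.23 Å. At the ring nitrogen the calculation returns N7-H7 measuring 1.02 Å at the reactant end and N7-H7 measuring 1.35 Å at the saddle. The guess of 1.30 Å for N7-H7 proved 0.05 Å too short. The electronic energies hold no zero-point energy, while a hydrogen moves in this step. A hydrogen bond that is not drawn joins a hydrogen on nitrogen that stays on its atom to O2 at all three points.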